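Question: for the reaction `C[c:7]1[n:8][n:4][cH:11][n:5][n:3]1.CC(C)[C:2]#[CH:10]>>CC(C)[C:2]1=[CH:10][C@@:7]2(C)[N:8]=[N:4][C@@H:11]1[N:5]=[N:3]2`, how high is the barrier, and how far does that number differ from one level of theory to another?

Two bonds have to be made, C7-C10 and C11-C2, and none has to be broken outright. C7 carries the methyl group and C11 a hydrogen; these two carbons stand opposite each other in the six-membered ring, with two nitrogens between them on either side. In the alkyne, C2 carries the isopropyl group and C10 a hydrogen. As drawn, C10-C2 drops to a double bond. N3-N5 and N8-N4 each rise to a double bond, while C7-N3, C7-N8, N5-C11 and N4-C11 each drop to a single bond. The step drawn here, read from left to right, is a Diels-Alder reaction of an azine with an alkyne.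

Two things remain open. How high does the saddle point of this step lie above the separated molecules? And what does each level of theory do to that figure?

The saddle point and the minima on both sides were optimised at B3LYP-D3(BJ)/def2-SVP. The levels B3LYP/def2-SVP and M06-2X/def2-TZVP are single points on those structures. Unless something else is named, barriers are counted from the separated molecules and given in electronic energy, in the gas phase, at B3LYP-D3(BJ)/def2-SVP.

The shifts come first, starting with the dispersion term of the geometry's own level. At B3LYP-D3(BJ)/def2-SVP, in electronic energy, the D3(BJ) dispersion term lowers the barrier, counted from the separated molecules, by 9.2 kcal/mol. For the remaining level, from B3LYP-D3(BJ)/def2-SVP to M06-2X/def2-TZVP//B3LYP-D3(BJ)/def2-SVP the barrier, counted from the separated molecules, rises by 3.9 kcal/mol; both barriers are in electronic energy in the gas phase.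

Now the barriers themselves, in the same order of levels. Level after level on the same structures (the saddle point and the minima on both sides, from B3LYP-D3(BJ)/def2-SVP), the barrier in electronic energy above the separated molecules in the gas phase reads 12.7 kcal/mol at B3LYP-D3(BJ)/def2-SVP, 21.9 kcal/mol at B3LYP/def2-SVP and 16.6 kcal/mol at M06-2X/def2-TZVP.

That leaves the two ends of the step: on the left the separate azine and alkyne, on the right the bicyclic product. For this change the calculation finds a -40.5 kcal/mol reaction energy in electronic energy between the separate, relaxed molecules of the two sides at B3LYP-D3(BJ)/def2-SVP in the gas phase. Next in the same order comes a -31.6 kcal/mol reaction energy in electronic energy between the separate, relaxed molecules of the two sides at B3LYP/def2-SVP//B3LYP-D3(BJ)/def2-SVP in the gas phase. The final entry is a -37.1 kcal/mol reaction energy in electronic energy between the separate, relaxed molecules of the two sides at M06-2X/def2-TZVP//B3LYP-D3(BJ)/def2-SVP in the gas phase.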